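You are looking at an open chain of five carbons with a group at each end: `O/[CH:9]=[CH:7]/C=C\[CH:6]=[O:3]>>O[CH:9]1[O:3][CH:6]2C=C[CH:7]21`. The steps classed with this one are steps that start from one molecule, taken from a public data set and computed anew; they share one pattern of bonds with it: a carbon-carbon bond forms, a carbon-oxygen bond forms, a carbon-carbon double bond becomes a single bond and a carbon-oxygen double bond becomes a single bond. The sorting looks at the changing bonds and at which of them share an atom, at nothing beyond in the molecule; the members hold up to 9 non-hydrogen atoms.

What sits at each reacting atom in the reactant? C9 carries a hydroxyl group and one hydrogen, and its double bond runs to C7. C6 is the carbon of an aldehyde group, with O3 as its oxygen and one hydrogen of its own. C7 bears one hydrogen and stands next to the chain's middle double bond, and C6 is bonded to the other end of that double bond.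

Which bonds change? C6-C7 forms, joining the two carbons on either side of that middle double bond, and C9-O3 forms, joining the hydroxyl-bearing carbon to the aldehyde oxygen. C9-C7 drops to a single bond, and C6-O3 drops to a single bond. At the saddle point C6, C7, C9 and O3 form a ring of four atoms.

What is new in the product? You now have two rings of four atoms sharing the new bond C6-C7: one holds O3, and the other is all carbon. C9 bears both the hydroxyl group and O3, and O3 is a ring oxygen between C9 and C6.

In this class one molecule passes through the saddle point; level, geometries and harmonic frequencies: B3LYP-D3(BJ)/def2-SVP, gas phase; both barriers count from the minimum at the reactant end of the path. To the electronic barrier is added the change in zero-point energy, the energy that a molecule's vibrations keep even at absolute zero. A correction of -2.0 kcal/mol leads from this step's barrier of 77.4 kcal/mol in electronic energy to 75.4 kcal/mol with zero-point energy. 107 steps of the class are counted: their median correction is -1.6 kcal/mol, and four of five run from -2.5 kcal/mol to -1.0 kcal/mol; this step's correction lies inside that range. With only the electronic barrier of a further step in hand: take off 1.6 kcal/mol, keep 0.9 kcal/mol as margin; at least four of five counted steps lay inside. What the median correction gives here, 75.8 kcal/mol, misses the computed 75.4 kcal/mol by 0.4 kcal/mol: inside the margin. On the same geometries the more reliable ωB97M-V/def2-TZVP gives this step an electronic barrier of 67.2 kcal/mol.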